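`C[C-:9]=[N+:7]=[C:4](N)N`

One bond has to be made: C4-C9 forms, and that joins the two carbon ends of the chain C9, N7, C4. In the same step C4-N7 drops to a single bond. No bond is broken outright.

What do the structures look like on either side? The reactant is `C[C-:9]=[N+:7]=[C:4](N)N`: C9 bears a methyl group and a formal negative charge, N7 bears a formal positive charge, and C4 bears two amino groups. The product is `C[C:9]1=[N:7][C:4]1(N)N`, a three-membered ring in which both formal charges are gone and C4 still holds its two amino groups.

Where do the geometries come from? The saddle point and the minima on both sides of it were optimised at B3LYP-D3(BJ)/def2-SVP in the gas phase; every other level named below is a single point on those structures.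

How are the energies counted? Throughout, energies are given in electronic energy at B3LYP-D3(BJ)/def2-SVP in the gas phase, unless something else is named, and a barrier is counted from the minimum at the reactant end of the path.

How high is the barrier to the ring closure, and what do the other levels make of it? According to the calculation, the barrier in electronic energy above the minimum at the reactant end of the path in the gas phase, always with the saddle point and the minima on both sides as optimised at B3LYP-D3(BJ)/def2-SVP, comes to 13.9 kcal/mol at B3LYP-D3(BJ)/def2-SVP, 10.6 kcal/mol at M06-2X/def2-TZVP and 7.8 kcal/mol at ωB97M-V/def2-TZVP.

What does the ring closure release or cost between its two ends? At the geometry's own level the calculation finds a reaction energy in electronic energy between the minima at the two ends of the path at B3LYP-D3(BJ)/def2-SVP in the gas phase that comes to -6.2 kcal/mol. The second level in the series yields a reaction energy in electronic energy between the minima at the two ends of the path at M06-2X/def2-TZVP//B3LYP-D3(BJ)/def2-SVP in the gas phase that comes to -13.9 kcal/mol. With the third level comes a reaction energy in electronic energy between the minima at the two ends of the path at ωB97M-V/def2-TZVP//B3LYP-D3(BJ)/def2-SVP in the gas phase that comes to -13.6 kcal/mol.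

How does each single-point barrier stand against that of the geometry's own level? For the second level, set against B3LYP-D3(BJ)/def2-SVP, M06-2X/def2-TZVP//B3LYP-D3(BJ)/def2-SVP lowers the barrier, counted from the minimum at the reactant end of the path, by 3.3 kcal/mol, both in electronic energy in the gas phase. For the third, set against B3LYP-D3(BJ)/def2-SVP, ωB97M-V/def2-TZVP//B3LYP-D3(BJ)/def2-SVP lowers the barrier, counted from the minimum at the reactant end of the path, by 6.1 kcal/mol, both in electronic energy in the gas phase.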